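Question: what does the step `c1ccc([C:4]#[N+:7][CH2-:8])cc1.C[C:9](C(F)(F)F)=[O:5]>>C[C@:9]1(C(F)(F)F)[C:4](c2ccccc2)=[N:7][CH2:8][O:5]1` do, bond by bond, and how high is its barrier?

C4 carries a phenyl ring and a triple bond to N7, which has a positive formal charge; N7 is bonded to C8, a methylene end with a negative formal charge. C9 carries a methyl group and a trifluoromethyl group and is doubly bonded to O5. Partner A is `[CH2-:8][N+:7]#[C:4]c1ccccc1`, which bears C4, N7 and C8, and partner B is `C[C:9](=[O:5])C(F)(F)F`, which bears O5 and C9. As drawn, from left to right, this step is a 1,3-dipolar cycloaddition of a nitrile ylide to a carbonyl group.

Two bonds form, C4-C9 and C8-O5, while C4-N7 drops to a double bond and C9-O5 drops to a single bond. The product, `C[C@@:9]1(C(F)(F)F)[O:5][CH2:8][N:7]=[C:4]1c1ccccc1`, holds a five-membered ring. In that ring the phenyl ring stays on C4, the methyl and trifluoromethyl groups stay on C9, and N7 stands between C4 and C8. That is what the drawing gives; the remaining questions concern the transition state and the energies.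

How long are the forming bonds at the transition state? The optimised structure has lengths of 2.17 Å for C4-C9 and 2.37 Å for C8-O5 at the transition state. The product end of the path has a C4-C9 distance of 1.55 Å at the product end of the path and a C8-O5 distance of 1.42 Å. What motion carries the partners across? The calculation finds a single imaginary frequency of 202i cm-1. C4-C9 makes up 31% of the stretching of the two forming bonds in the imaginary mode, and C8-O5 makes up 69% of the stretching of the two forming bonds in the imaginary mode.

For the electronic picture, charges are IAO charges and bond orders are Wiberg bond orders in the IAO basis, at B3LYP-D3(BJ)/def2-SVP. Which new bond has come further? The bond order of C4-C9 at the transition state, 0.35, is larger than that of C8-O5, 0.16. At the transition state, C8-O5 is less advanced than C4-C9. C4-C9 has covered 30% of the way to its product bond order at the transition state, and C8-O5 has covered 14% of the way to its product bond order. For the bonds next to them, the same structure shows a bond order of 1.59 for C9-O5 and a bond order of 1.61 for C8-N7. Where on the path does this point lie? On average the two forming bonds stand at 22% of their change in bond order, and the transition state is early.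

Which partner gives electrons to the other? The gap from the HOMO of partner A to the LUMO of partner B at B3LYP-D3(BJ)/def2-SVP, 3.8 eV, is smaller than the gap from the HOMO of partner B to the LUMO of partner A at B3LYP-D3(BJ)/def2-SVP, 6.3 eV. Partner A has given up 0.31 e of charge at the transition state, and partner B has taken up 0.31 e of charge at the transition state. On the atoms of C8-O5 the path begins with C8 with a charge of -0.23 e at the reactant end of the path and O5 with a charge of -0.40 e. At the transition state these atoms show C8 with a charge of -0.11 e at the transition state and O5 with a charge of -0.49 e.

Now the energies: energies are given in free energy (low modes after Grimme, 1 M) at ωB97M-V/def2-TZVP//B3LYP-D3(BJ)/def2-SVP in the gas phase, unless something else is named, and a barrier is counted from the complex of the two partners. What does it cost to bend each partner into shape? The electronic distortion energy of partner B at B3LYP-D3(BJ)/def2-SVP in the gas phase, 10.5 kcal/mol, is larger than that of partner A, 9.0 kcal/mol. The transition state also holds an electronic interaction energy of -27.5 kcal/mol between the two distorted partners at the transition state at B3LYP-D3(BJ)/def2-SVP in the gas phase.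

How high is the barrier? The calculation gives a 3.8 kcal/mol barrier in free energy (low modes after Grimme, 1 M) above the complex of the two partners at ωB97M-V/def2-TZVP//B3LYP-D3(BJ)/def2-SVP in the gas phase. Where does the step end? The computed path ends with a reaction energy in free energy (low modes after Grimme, 1 M) between the minima at the two ends of the path at ωB97M-V/def2-TZVP//B3LYP-D3(BJ)/def2-SVP in the gas phase that comes to -50.0 kcal/mol.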